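Question: how high is the barrier for closing the four-membered ring in `C=[C:9](/[C:7](C)=[CH:1]\C)[N:3](C)N>>C=[C:9]1[C-:7](C)[C@@H:1](C)[N@@+:3]1(C)N`, how long is the new bond at the saddle point, and where does the saddle point stand between the two sides?

The forecaster thought at once that nothing in the structures would make this closure easy. The forecaster reasoned that the lone pair on N3 would be tied up with the neighbouring unsaturated carbons, so the nitrogen should be a weak nucleophile. The forecaster judged that C1 would offer no group able to take up negative charge, and, mistakenly, that the charge should then rest on a carbon carrying only alkyl groups; that carbon, C7, is in fact allylic, as it is bonded to the alkene carbon C9. Separating charge with no medium around the molecule was expected to be costly. The forecaster argued that a ring of four atoms would force unfavourable angles on the trigonal carbons and on the nitrogen at the saddle point. From a product expected to lie high in energy the forecaster inferred that the transition state would be late, with a short distance for the new bond. The barrier, the forecaster concluded, should carry both the energy of the product and the cost of the small ring.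

Now the structures as drawn. In the reactant `C=[C:9](/[C:7](C)=[CH:1]\C)[N:3](C)N`, N3 carries a methyl group and an amino group and is bonded to C9. C9 also bears a terminal methylene group and is bonded to C7, and C7 is double-bonded to C1. In the product `C=[C:9]1[C-:7](C)[C@@H:1](C)[N@@+:3]1(C)N`, N3-C1 forms, so a ring of N3, C9, C7 and C1 closes. N3 is drawn with a positive formal charge and C7 with a negative one.

The geometry comes next. The calculation gives an N3-C1 distance of 1.86 Å at the transition state. For the electronic description, charges are IAO charges and bond orders are Wiberg bond orders in the IAO basis, at B3LYP-D3(BJ)/def2-SVP on the data set's geometries. At the saddle point the calculation gives a bond order of 0.58 for N3-C1 at the transition state, and on the share of its change: N3-C1 has made 66% of its change in bond order. The two ring carbon-carbon bonds show a bond order of 1.21 for C7-C1 and a bond order of 1.32 for C9-C7. The two atoms that are joined carry a charge of 0.04 e on C1 and a charge of 0.04 e on N3.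

The energies need a convention: barriers are counted from the reactant as the data set optimised it on its own; unless something else is named they are given in electronic energy, in the gas phase, at B3LYP-D3/TZVP. The RGD1 data set gives the energies, at B3LYP-D3/TZVP; ours, on the set's geometries, are the bond orders and charges, at B3LYP-D3(BJ)/def2-SVP; the set assigned the saddle point to this reaction with a trained classifier, and it reports no path followed from it at a DFT level. For the forward direction the calculation gives a 60.6 kcal/mol barrier in electronic energy at B3LYP-D3/TZVP in the gas phase (above the reactant as the data set optimised it on its own). Between the two sides it gives a reaction energy in electronic energy at B3LYP-D3/TZVP in the gas phase (between the molecules of the two sides, each as the data set optimised it on its own) that comes to 54.2 kcal/mol. For the way back it gives a reverse barrier of 6.4 kcal/mol in electronic energy at B3LYP-D3/TZVP in the gas phase (above the product as the data set optimised it on its own).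

The verdicts come item by item. On the position of the saddle point: the blind forecast that the transition state would be late holds: the transition state is late. On the length of the new bond: the blind forecast of 1.95 Å for N3-C1 at the transition state came out 0.09 Å too long, which counts as a hit. On the barrier: the blind forecast of 45.0 kcal/mol for the barrier in electronic energy at B3LYP-D3/TZVP in the gas phase (above the reactant as the data set optimised it on its own) came out 15.6 kcal/mol too low.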